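A: The bonds come straight from the drawing: `CC[C@H:7]1[S:4][CH:3]=[C:1]1C>>CC/[CH:7]=[C:1](\C)[CH:3]=[S:4]`. S4-C7 breaks, and no new bond forms between atoms that stood apart.

B: Which partner does sulfur keep, and what happens to the rest of the ring?

A: S4 stays on C3, and C7 stays on C1 and on its ethyl group. S4-C3 rises to a double bond, C1-C7 rises to a double bond, and C3-C1 drops to a single bond. The ring of four atoms opens to a chain. C1 carries the methyl group throughout, and the chain ends in a carbon-sulfur double bond.

B: The step drawn here, read from left to right, is a four-electron ring opening of a 2H-thiete.

A: Then there are questions to put to the saddle point of this opening. How high is it, and from which starting point is the count made? And how far does the number move when the level changes while the geometries stay as they are?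

B: Take the height to begin with.

A: Energies are given in electronic energy at ωB97M-V/def2-TZVP//B3LYP-D3(BJ)/def2-SVP in the gas phase and a barrier is counted from the reactant at its lowest located minimum, unless something else is named. For this ring opening the calculation finds a barrier that comes to 28.9 kcal/mol above the reactant at its lowest located minimum, in electronic energy at ωB97M-V/def2-TZVP//B3LYP-D3(BJ)/def2-SVP in the gas phase.

B: The path also has a minimum at its reactant end. What does a count from that point give?

A: That count comes out as a barrier that comes to 28.9 kcal/mol above the minimum at the reactant end of the path, in electronic energy at ωB97M-V/def2-TZVP//B3LYP-D3(BJ)/def2-SVP in the gas phase.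

B: Now keep the geometries and change the level. What does each one give?

A: With the saddle point and the minima on both sides kept as optimised at B3LYP-D3(BJ)/def2-SVP, the barrier in electronic energy above the reactant at its lowest located minimum in the gas phase comes to 23.1 kcal/mol at B3LYP-D3(BJ)/def2-SVP, 22.2 kcal/mol at B3LYP/6-31G(d), 22.9 kcal/mol at B3LYP-D3(BJ)/def2-TZVP, 27.1 kcal/mol at PBE0-D3(BJ)/def2-SVP and 28.9 kcal/mol at ωB97M-V/def2-TZVP.

B: How far does each move the barrier from the level of the geometries themselves?

A: Going from B3LYP-D3(BJ)/def2-SVP to B3LYP/6-31G(d)//B3LYP-D3(BJ)/def2-SVP, in electronic energy in the gas phase, moves the barrier, counted from the reactant at its lowest located minimum, by 0.9 kcal/mol: the two values count as about the same. Next, going from B3LYP-D3(BJ)/def2-SVP to B3LYP-D3(BJ)/def2-TZVP//B3LYP-D3(BJ)/def2-SVP, in electronic energy in the gas phase, moves the barrier, counted from the reactant at its lowest located minimum, by 0.2 kcal/mol: the two values count as about the same.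

B: And the next one?

A: Going from B3LYP-D3(BJ)/def2-SVP to PBE0-D3(BJ)/def2-SVP//B3LYP-D3(BJ)/def2-SVP, in electronic energy in the gas phase, raises the barrier, counted from the reactant at its lowest located minimum, by 4.0 kcal/mol.

B: Where does the step lead once the chain has formed?

A: The opening ends with a -3.8 kcal/mol reaction energy between the minima at the two ends of the path, in electronic energy at B3LYP-D3(BJ)/def2-SVP in the gas phase. The opening also has a 1.8 kcal/mol reaction energy between the minima at the two ends of the path, in electronic energy at ωB97M-V/def2-TZVP//B3LYP-D3(BJ)/def2-SVP in the gas phase.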